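Look with me at the two sulfur partners as drawn, `CC(=O)OC[S:8][OH:2]` and `C1CC1[S:8][OH:2]`, and at the molecule that both of them meet, `C[C:1]#[CH:9]`. In both partners, S8 carries O2, and O2 carries H2. What else does S8 carry? An acetoxymethyl group in one member and a cyclopropyl group in the other. Nothing else differs.

Now write out the step for the acetoxymethyl member: `C[C:1]#[CH:9].CC(=O)OC[S:8][OH:2]>>CC(=O)OC[S@@:8](/[CH:9]=[CH:1]/C)=[O:2]`. Which bonds change? C1-H2 forms, C9-S8 forms and O2-H2 breaks, in the same step. You can see that the varied group sits directly on S8, an atom that gains a bond. That leaves you with three open questions. What does the swap do to the barrier? How do the bonds stand at each transition state? Where does each step end?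

For the energies, keep in mind that unless something else is named, barriers are counted from the separated molecules and given in electronic energy, in the gas phase, at ωB97M-V/def2-TZVP//B3LYP-D3(BJ)/def2-SVP. The calculation finds that going from the cyclopropyl member to the acetoxymethyl member raises the barrier in electronic energy above the separated molecules at ωB97M-V/def2-TZVP//B3LYP-D3(BJ)/def2-SVP in the gas phase by 4.9 kcal/mol, from 19.0 kcal/mol to 23.9 kcal/mol. Alongside it, the barrier in electronic energy above the separated molecules at B3LYP-D3(BJ)/def2-SVP in the gas phase for the acetoxymethyl member, 17.7 kcal/mol, is higher than that for the cyclopropyl member, 11.8 kcal/mol.

Now go to the transition states, where the charges are IAO charges and the bond orders are of Wiberg's kind, in the IAO basis, at B3LYP-D3(BJ)/def2-SVP. The group sits on S8, and you start with the new bond at that atom, C9-S8. What do you find there, and on the atoms around it? The two members are about the same in the C9-S8 distance, the charge on C9, the charge on O2 and the charge on H2, all at the transition state.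

Next take H2, in transit between O2 and C1. How long is the bond it is leaving? In the optimised structures, O2-H2 at the transition state of the acetoxymethyl member, 1.20 Å, is longer than that bond at the transition state of the cyclopropyl member, 1.16 Å. And the bond it is making? C1-H2 at the transition state of the acetoxymethyl member, 1.39 Å, is shorter than that bond at the transition state of the cyclopropyl member, 1.46 Å. How evenly do O2-H2 and C1-H2 change in each member? At the transition state of the cyclopropyl member, O2-H2 and C1-H2 are about equally far along, and O2-H2 and C1-H2 are about equally far along at the transition state of the acetoxymethyl member.

What charges sit on S8 and C1? The calculation has it that the charge on S8 at the transition state of the acetoxymethyl member, 0.58 e, is more negative than that at the transition state of the cyclopropyl member, 0.62 e, and that the charge on C1 at the transition state of the cyclopropyl member, -0.16 e, is more negative than that at the transition state of the acetoxymethyl member, -0.13 e. Where on the path does each transition state stand? The transition state of the cyclopropyl member is early, and the transition state of the acetoxymethyl member is central. And where does the step end? In the computed energies, the reaction energy in electronic energy between the separate, relaxed molecules of the two sides at ωB97M-V/def2-TZVP//B3LYP-D3(BJ)/def2-SVP in the gas phase for the cyclopropyl member, -29.3 kcal/mol, is lower than that for the acetoxymethyl member, -23.1 kcal/mol.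

Does the barrier go along with the C1-H2 distance at the transition state?

In this pair the lower barrier in electronic energy above the separated molecules at ωB97M-V/def2-TZVP//B3LYP-D3(BJ)/def2-SVP in the gas phase goes with the longer C1-H2 distance at the transition state.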